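Which bonds have to be made and broken, named by atom label, in `COC(=O)[CH:1]=[N+:3]=[N-:6].C/[N:7]=[CH:5]/CCC#N>>COC(=O)[C@@H:1]1[N:3]=[N:6][N:7](C)[C@H:5]1CCC#N`?

The step drawn here, read from left to right, is a 1,3-dipolar cycloaddition of a diazo compound to an imine.

Two bonds form: C1-C5 joins the diazo carbon to the imine carbon, and N6-N7 joins the end nitrogen of the diazo group to the imine nitrogen. No bond breaks as drawn. C1-N3 drops to a single bond, and C5-N7 drops to a single bond.

What sits at these atoms? The diazo compound is methyl diazoacetate. Its C1 carries one hydrogen and the methyl ester group and is bonded to N3, which bears the formal positive charge, while the terminal N6 bears the formal negative charge. The imine carries a methyl group on N7. Its C5 carries one hydrogen and a chain of two methylene groups that ends in a cyano group.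

What does the product look like? It has a five-membered ring running C1, N3, N6, N7, C5, and it carries no formal charges. C1 and C5 are its two stereocentres, as drawn.

Barriers are heights above the separated molecules; barriers are told in electronic energy, at B3LYP-D3(BJ)/def2-SVP; the geometries are those optimised in the gas phase, and a solvent model enters by single-point energies on them.

In a conductor-like polarizable continuum model of acetonitrile this step's barrier is 20.9 kcal/mol; in the SMD (solvation model based on density) continuum model of acetonitrile it is 19.7 kcal/mol: the change of model shifts the barrier by -1.2 kcal/mol.

Across the 65 steps counted in this class, the shifts centre on a median of -0.9 kcal/mol, with eight of ten inside -1.5 kcal/mol to -0.4 kcal/mol; this step belongs to those counted and lies within that span.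

Turning to a further step of this class, the estimate of the barrier in the SMD model of acetonitrile is the value in the conductor-like model of acetonitrile less 0.9 kcal/mol, plus or minus 0.6 kcal/mol, the span's greatest distance from the median; the margin tells how well the one model's barrier can stand in for the other's, nothing on either model's accuracy; the margin of this class is larger than half of its median shift (0.6 kcal/mol against 0.9 kcal/mol): in eight of ten counted steps the barrier shifts the same way, by -1.5 kcal/mol at one end and -0.4 kcal/mol at the other.

Carried out on this step, the rule gives 20.9 kcal/mol less 0.9 kcal/mol, that is 20.0 kcal/mol, and the calculation in the SMD model of acetonitrile has 19.7 kcal/mol, so that 0.3 kcal/mol lies between the two, inside the margin; without the 0.9 kcal/mol of the rule the gap is 1.2 kcal/mol.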